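For the step `FC(F)[C:4]([CH:8]=[C:10]=[O:9])=[O:3].CO[C:7]#[CH:6]>>CO[c:7]1[o:3][c:4](C(F)F)[cH:8][c:10](=[O:9])[cH:6]1`, how far along its path does the saddle point lie, and how does that position compare with the other steps of its class?

Two bonds have to be made: O3-C7, from the carbonyl oxygen of one molecule to the alkyne carbon that bears the methoxy group, and C10-C6, from the ketene carbon to the terminal alkyne carbon. No bond has to break as drawn; the others only change their order. As drawn, from left to right, this step is a [4+2] cycloaddition of an alpha-oxoketene with an alkyne to a 4H-pyran-4-one.

The alpha-oxoketene `[O:9]=[C:10]=[CH:8][C:4](=[O:3])C(F)F` is an open chain. O3 is the ketone oxygen on C4, and C4 also carries a difluoromethyl group, whose carbon holds two fluorine atoms and one hydrogen. C8 bears one hydrogen and links C4 to C10. C10 is the ketene carbon, double-bonded to both C8 and O9, and it carries no other group. The alkyne `[CH:6]#[C:7]OC` has two different ends. C7 carries a methoxy group through its oxygen, and C6 carries one hydrogen. All the structures are neutral, with no formal charges.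

The product `CO[c:7]1[cH:6][c:10](=[O:9])[cH:8][c:4](C(F)F)[o:3]1` is a six-membered ring with one oxygen in it. Going round that ring from O3, the atoms run C4, C8, C10, C6, C7 and back to O3. O3, C4, C8 and C10 come from the alpha-oxoketene; C6 and C7 come from the alkyne. The difluoromethyl group stays on C4 and the methoxy group stays on C7, so these two groups end up on the two ring carbons bonded to O3. C8 and C6 each keep their hydrogen and are the two ring carbons bonded to C10, which carries O9 in both structures.

In the Kekulé drawing of the ring, the remaining bonds shift as follows. O3-C4 drops to a single bond. C4-C8 rises to a double bond. C8-C10 drops to a single bond. C7-C6, the triple bond of the alkyne, drops to a double bond.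

A bond's progress is the share made of its change in Wiberg bond order from end to end of the path; the energies, electronic, in the gas phase, at B3LYP-D3(BJ)/def2-SVP, count from the complex of the two partners. 8.0 kcal/mol is the barrier, -67.2 kcal/mol the reaction energy. The saddle point has O3-C7 at 2.68 Å (bond order 0.02) and C10-C6 at 2.14 Å (bond order 0.29). There the two forming bonds have come 14% of their way on the mean; in its class, 244 steps computed alike, the median is 24% and eight of ten lie between 15% and 27%: this step lies at the lower edge of that span, within a point of its end. Halved at the median of their reaction energies, -58.4 kcal/mol, these steps show a median of 23% at the saddle points of the more downhill half and of 25% in the other half: in this class the bonds have come less far at the saddle points of the more downhill steps; this step is of the more downhill half. Its class beside two others computed alike, in the order of their median reaction energies; each gives that median and the median of how far the bonds have come at the saddle points: this step's class, 244 steps: -58.4 kcal/mol, 24%; a 1,3-shift of boron from carbon to oxygen in an alpha-boryl ketone, 59 steps: -13.4 kcal/mol, 52%; a four-electron ring opening of a 1-azetine, 330 steps: -6.0 kcal/mol, 47%. Over the steps of this step's class the bond in O3-C7's place is the further along at the saddle point in 0 of every 100, the one in C10-C6's place in 67; in 33 the two are level or no call can be made; in this step C10-C6 is the further along. Eight of ten or more of the steps of this step's class keep within 9 points of its median; allow for as much on a next step of the class; less far the more downhill that next step is.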